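Student: What happens, and how high is the climb, when `CC(=O)[C@](C)(N)CO` falls apart into `C=C(C)N` and `CC(=O)O`?

Tutor: Let me start with what somebody thought who saw only the drawings. The forecaster pictured the hydroxyl oxygen swinging over to the ketone carbon while it kept its hydrogen. The forecaster reasoned that such a shift across a small ring of heavy atoms would be intrinsically costly. It thought the amino group might ease the loss of the carbon-carbon bond somewhat, and it thought the carbonyl oxygen could take up electron density as the hydroxyl oxygen came near. Neither effect was expected to make up for the tightness of the ring, so the forecaster expected a costly climb all the same. For the geometry, the forecaster assumed that a synchronous shift should leave the two partial bonds to oxygen equally long. Because the products were thought to be of middling stability relative to the reactant, the forecaster expected a central saddle point.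

Now the structures themselves, with labels: `C[C:3](=O)[C@:6](C)(N)[CH2:4][OH:9]>>C[C:6](N)=[CH2:4].C[C:3](=O)[OH:9]`. O9 is the hydroxyl oxygen and sits on the methylene carbon C4. C4 is attached to the quaternary carbon C6, which also carries the amino group, a methyl group and the acetyl carbon C3. To reach the products, C3-O9 forms, C6-C3 breaks and C4-O9 breaks, while C6-C4 rises to a double bond. The reacting atoms C3, C6, C4 and O9 close a ring of four atoms at the transition state.

Take the geometry next. In the starting minimum the optimised structure has C6-C3 measuring 1.56 Å at the reactant end of the path and C4-O9 measuring 1.42 Å. At the saddle point the new bond to oxygen appears with C3-O9 measuring 1.67 Å at the transition state. On that distance, the forecast of 1.95 Å for C3-O9 came out 0.28 Å too long. The carbon-carbon bond of the ring stands with C6-C3 measuring 1.91 Å. The old bond to oxygen shows C4-O9 measuring 1.94 Å. The forecast of 1.95 Å for C4-O9 came out 0.01 Å too long, which counts as a hit.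

The vibration that carries the molecule across the saddle point has a single imaginary frequency of 722i cm-1, and within it C6-C3 makes up 44% of the stretching of the three forming and breaking bonds in the imaginary mode.

Then the energy. A word on conventions: barriers are counted from the minimum at the reactant end of the path; unless something else is named they are given in electronic energy, in the gas phase, at B3LYP-D3(BJ)/def2-SVP. Single points on the same geometries give a 70.3 kcal/mol barrier in electronic energy above the minimum at the reactant end of the path at M06-2X/def2-TZVP//B3LYP-D3(BJ)/def2-SVP in the gas phase. A second functional yields a 68.0 kcal/mol barrier in electronic energy above the minimum at the reactant end of the path at ωB97M-V/def2-TZVP//B3LYP-D3(BJ)/def2-SVP in the gas phase. The optimisation level itself has a 63.9 kcal/mol barrier in electronic energy above the minimum at the reactant end of the path at B3LYP-D3(BJ)/def2-SVP in the gas phase. As for the height, the blind forecast of 57.0 kcal/mol for the barrier in electronic energy above the minimum at the reactant end of the path at B3LYP-D3(BJ)/def2-SVP in the gas phase came out 6.9 kcal/mol too low. Across the whole step the calculation finds a reaction energy in electronic energy between the minima at the two ends of the path at B3LYP-D3(BJ)/def2-SVP in the gas phase that comes to -5.5 kcal/mol.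

What remains is how far the bonds have come at the top. Here the bond orders are of Wiberg's kind, in the IAO basis and the charges are IAO charges. In these terms C3-O9 has covered 55% of the way to its product bond order at the transition state, and C6-C3 has covered 48% of the way to its product bond order. For the third bond, C4-O9 has covered 60% of the way to its product bond order. The carbon-carbon bond that stays in the enamine carries a C6-C4 bond order of 1.26. On average the three forming and breaking bonds stand at 54% of their change in bond order. Regarding where the saddle point lies on the path, the blind forecast that the transition state would be central holds: the saddle point is central.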